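Let us put the step on the board: `CC(=O)O[C@H:9]1[CH:4]=[C:2](C)[O:8]1>>CC(=O)O/[CH:9]=[CH:4]/[C:2](C)=[O:8]`.

We begin with the bonds. O8-C9 has to break. O8-C2 rises to a double bond, C4-C9 rises to a double bond, and C2-C4 drops to a single bond. That makes one bond broken, none formed, and three that change their order.

Now the left side. The reactant holds a four-membered ring of one oxygen and three carbons, with a double bond inside it. C9 carries the acetate oxygen and a hydrogen, and C2 carries a methyl group. On the right the ring is gone. We have an open chain, with O8 a carbonyl oxygen on C2 and the acetate oxygen still on C9.

The step drawn here, read from left to right, is a four-electron ring opening of a 2H-oxete.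

What do we want to know? How high is the saddle point between these two structures? From which zero do we count that height? And how far does the answer move when we keep the geometries and change the level?

Before any height goes on the board, one convention: what follows is electronic energy at ωB97M-V/def2-TZVP on geometries from B3LYP-D3(BJ)/def2-SVP in the gas phase wherever nothing else is named, with each barrier counted from the reactant at its lowest located minimum. Across the saddle point the calculation finds a 20.3 kcal/mol barrier in electronic energy above the reactant at its lowest located minimum at ωB97M-V/def2-TZVP//B3LYP-D3(BJ)/def2-SVP in the gas phase.

We have one molecule here and no partner, so there is no separated pair to count from. The path itself does have a reactant end, and that minimum is a starting point of its own. Counted from it, the step shows a 20.3 kcal/mol barrier in electronic energy above the minimum at the reactant end of the path at ωB97M-V/def2-TZVP//B3LYP-D3(BJ)/def2-SVP in the gas phase.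

Now we leave the geometries alone and turn to the level. On the geometries optimised at B3LYP-D3(BJ)/def2-SVP, the saddle point's and those of the minima on both sides, the barrier in electronic energy above the reactant at its lowest located minimum in the gas phase comes to 17.2 kcal/mol at B3LYP-D3(BJ)/def2-SVP, 22.6 kcal/mol at M06-2X/def2-TZVP, 20.0 kcal/mol at ωB97X-D/6-311+G(d,p), 20.2 kcal/mol at ωB97X-D/def2-TZVP and 20.3 kcal/mol at ωB97M-V/def2-TZVP.

Let us go through these one at a time, each beside the method that made the geometries. For the first pairing, set against B3LYP-D3(BJ)/def2-SVP, M06-2X/def2-TZVP//B3LYP-D3(BJ)/def2-SVP raises the barrier, counted from the reactant at its lowest located minimum, by 5.3 kcal/mol, both in electronic energy in the gas phase. For the second, set against B3LYP-D3(BJ)/def2-SVP, ωB97X-D/6-311+G(d,p)//B3LYP-D3(BJ)/def2-SVP raises the barrier, counted from the reactant at its lowest located minimum, by 2.7 kcal/mol, both in electronic energy in the gas phase. For the third, set against B3LYP-D3(BJ)/def2-SVP, ωB97X-D/def2-TZVP//B3LYP-D3(BJ)/def2-SVP raises the barrier, counted from the reactant at its lowest located minimum, by 2.9 kcal/mol, both in electronic energy in the gas phase.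

Where does the step lead? At the end of the path stands the open chain `CC(=O)/C=C/OC(C)=O`. The geometry method reports a reaction energy of -27.7 kcal/mol in electronic energy between the minima at the two ends of the path at B3LYP-D3(BJ)/def2-SVP in the gas phase. The path closes with a reaction energy of -22.8 kcal/mol in electronic energy between the minima at the two ends of the path at ωB97M-V/def2-TZVP//B3LYP-D3(BJ)/def2-SVP in the gas phase.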